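Start with the drawing: `[CH2:2]=[CH:7]CN(C(Nc1scc(n1)-c1ccc(cc1)Cl)=O)c1c(cc(c[c:8]1)Br)C(F)(F)F>>C(=O)(Nc1scc(n1)-c1ccc(Cl)cc1)N1C[C@@H:7]([c:8]2c1c(C(F)(F)F)cc(c2)Br)[CH2:2]`. C8 is a bare ring carbon of the aryl group and carries the radical in the reactant. Next to C8 on the ring stands the carbon bearing the nitrogen. That nitrogen holds both the urea carbonyl and the allyl group, in which C7 is the internal alkene carbon and C2 the terminal methylene. The trifluoromethyl group sits on the other ring carbon beside the nitrogen-bearing carbon, and a bromine sits on the same ring. One bond forms, C7-C8, and C2-C7 becomes a single bond. In kind, the step is a closure of a five-membered ring by an aryl radical at an allyl group.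

The forecaster reasoned that an unstabilised aryl radical adding to a terminal alkene would be strongly exothermic. It expected an early transition state and a small intrinsic barrier. The forecaster thought that the tight forming ring would compress the attack angle somewhat. The forecaster also thought the trifluoromethyl group would hold the allyl group near the radical centre. Freezing the allyl rotors should add an entropic penalty to the free energy. An early transition state should leave C7-C8 long, though the ring constraint would make it a little shorter than in additions between two separate molecules.

Now the geometry. The optimised reactant has C2-C7 measuring 1.32 Å in the path's first minimum. The saddle point brings a C2-C7 distance of 1.35 Å in the transition state and a C7-C8 distance of 2.30 Å in the transition state. The forecast of 2.32 Å for C7-C8 lay 0.02 Å too long. The closed ring comes with C7-C8 measuring 1.52 Å at the product end of the path and a C2-C7 distance of 1.48 Å at the path's end.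

How high is the climb? For the energies, gas-phase free energy (298 K and 1 atm, Grimme's treatment of low modes) is meant, counted from the minimum on the reactant side. A neural network potential named OrbMol v2 gave both geometries and energies. The ring closure has a 5.1 kcal/mol barrier. The blind guess of 7.0 kcal/mol for the barrier turned out 1.9 kcal/mol too high. Where does the step finish? The calculation arrives at a reaction energy that comes to -30.8 kcal/mol between the minima at either end. A single starting conformer lies behind the barrier. The potential imitates ωB97M-V with def2-TZVPD.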